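Can you take me through this ylide step, starting from the structures?

Gladly, and we begin with the groups at the reacting atoms in `C[N+:6](C)([CH2:4][CH3:1])[CH-:8]c1ccoc1>>[CH2:1]=[CH2:4].C[N:6](C)[CH2:8]c1ccoc1`. N6 bears a formal positive charge and carries two methyl groups, the methylene carbon C4 of an ethyl group, and C8. The step drawn here, read from left to right, is an alpha',beta elimination of a free ammonium ylide over five centres, the ylide carbon taking the beta hydrogen, giving an alkene and a tertiary amine.

Now the rest of the reactant. C8 bears a formal negative charge, one hydrogen and a furan ring, joined at a ring carbon one atom removed from the ring oxygen. C1 is the methyl carbon of the ethyl group, and H1 is one of its three hydrogens.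

Three drawn bonds form or break. The H1-C8 bond forms and the H1-C1 bond breaks: H1 passes from C1 to C8. The C4-N6 bond breaks as well, and C1-C4 rises to a double bond. C1 and C4 leave as ethene. The other product is the neutral tertiary amine, where C8 is a methylene carbon between N6 and the furan ring, with the former H1 as its second hydrogen.

A solvent model enters by single points alone, on the geometries optimised in the gas phase; every barrier here is an electronic energy at B3LYP-D3(BJ)/def2-SVP; every barrier is taken from the reactant at its lowest located minimum. From the gas phase to a conductor-like polarizable continuum model of toluene this step's barrier goes from 7.4 kcal/mol to 11.0 kcal/mol, and the shift is +3.6 kcal/mol. Among the steps counted for the class, 35 in all, eight of ten shifts lie from +2.4 kcal/mol to +4.3 kcal/mol, around a median of +3.4 kcal/mol; this step, itself counted, lies within that span. When a further step of the class is taken up, add 3.4 kcal/mol to its barrier in the gas phase to estimate the one in the conductor-like model of toluene; the margin on that is 1.0 kcal/mol, the span's greatest distance from the median; the margin tells how well the one medium's barrier can stand in for the other's, nothing on the continuum model's accuracy. For the step at hand, 7.4 kcal/mol plus 3.4 kcal/mol gives 10.8 kcal/mol, and the calculation in the conductor-like model of toluene has 11.0 kcal/mol, so that 0.2 kcal/mol lies between the two, inside the margin; with nothing added the gap would be 3.6 kcal/mol. B3LYP-D3(BJ)/def2-SVP puts this step's gas-phase barrier too low: on the same geometries ωB97M-V/def2-TZVP gives 18.2 kcal/mol.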